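I have this nitrile oxide and this nitrile on the page: which bonds change between them, and what margin do I keep on the barrier of a further reaction of the same class?

Take the drawing and look at what sits on the reacting atoms: `Br[C:2]#[N+:7][O-:8].COC(=O)[C:5]#[N:9]>>COC(=O)[c:5]1[o:8][n:7][c:2](Br)[n:9]1`. In the first molecule, `[O-:8][N+:7]#[C:2]Br`, a bromine sits on C2, and C2 is joined by a triple bond to N7, which carries the formal plus charge. O8 is bonded to N7 and carries the formal minus charge. In the second molecule, `COC(=O)[C:5]#[N:9]`, a methyl ester group sits on C5, and C5 is joined by a triple bond to N9, which bears no substituent.

The step drawn here, read from left to right, is a 1,3-dipolar cycloaddition of a nitrile oxide to a nitrile.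

Read the chain C2, N7, O8 as the three-atom partner, with C2 and O8 as its two ends. The atoms C5 and N9 are the two-atom partner. Two bonds form in this step. C2-N9 forms between the carbon that bears the bromine and the nitrogen of the nitrile. O8-C5 forms between the oxygen and the carbon that bears the ester group. C2-N7 and N9-C5 are each drawn as triple bonds on the left; each is a double bond in the product's ring when that ring is drawn with alternating bonds. The bromine on C2 and the ester group on C5 stay in place as drawn. At the saddle point the reacting atoms C2, N7, O8, C5 and N9 form a ring of five atoms.

The product, `COC(=O)c1nc(Br)no1`, is new in one thing: a five-membered ring that holds both new bonds, and it carries no formal charges.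

B3LYP-D3(BJ)/def2-SVP, gas phase, for energies, geometries and harmonic frequencies alike; in this class two molecules meet at the saddle point, and both barriers count from the separated molecules. Vibrations keep half a quantum each even at absolute zero: the zero-point energy; its change on the way to the saddle point goes into the barrier. In electronic energy 7.4 kcal/mol, with zero-point energy 7.9 kcal/mol: this reaction's correction comes to +0.5 kcal/mol. In the 56 reactions counted for this class the median correction is +0.7 kcal/mol, four in five from +0.4 kcal/mol to +1.2 kcal/mol. A margin of 0.5 kcal/mol around the electronic barrier plus 0.7 kcal/mol took in at least four in five of these reactions: keep it for a further reaction. 7.4 kcal/mol plus 0.7 kcal/mol makes 8.1 kcal/mol; computed: 7.9 kcal/mol; the gap, 0.2 kcal/mol, lies inside the margin.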